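Look at the groups on the reacting atoms in `CCC/[C:7](C)=[S+:6]/[O-:9].OC[C:5]#[CH:3]>>CCC[C@:7]1(C)[S:6][O:9][C:5](CO)=[CH:3]1`. On the left, C7 carries a propyl group and a methyl group and stands double-bonded to S6, and S6, with its formal positive charge, bears O9, with its formal negative charge. In the other molecule, C5 carries the hydroxymethyl group, C3 carries a hydrogen, and the two are joined by a triple bond.

Which bonds have to change? On the right, C7 is joined to C3 and O9 to C5, so two bonds form, C7-C3 and O9-C5, and a ring closes through C7, S6, O9, C5 and C3. C7-S6 drops to a single bond. C3-C5 stands as a double bond in the product, with the hydroxymethyl group still on C5 and the hydrogen still on C3.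

What name does the step carry?

The step drawn here, read from left to right, is a 1,3-dipolar cycloaddition of a sulfine (a thiocarbonyl oxide) to an alkyne. This sulfine has two forms, and this step starts from the one with the larger group on carbon across from the oxygen; its barrier and reaction energy count from that form alone.

At which level was the geometry found? The saddle point and the minima on both sides were optimised at B3LYP-D3(BJ)/def2-SVP in the gas phase, and at that saddle point the reacting atoms form a ring of five atoms. Every other level named here is a single point on those geometries. Unless the sentence names something else, read every energy as electronic energy at B3LYP-D3(BJ)/def2-SVP in the gas phase and every barrier as measured from the separated molecules.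

What does each other level do to the barrier? Take the two basis sets that share the functional of the geometry's own level. As computed, from B3LYP-D3(BJ)/def2-SVP to B3LYP-D3(BJ)/6-31G(d)//B3LYP-D3(BJ)/def2-SVP the barrier, counted from the separated molecules, moves by 0.3 kcal/mol: the two values count as about the same; both barriers are in electronic energy in the gas phase. From B3LYP-D3(BJ)/def2-SVP to B3LYP-D3(BJ)/def2-TZVP//B3LYP-D3(BJ)/def2-SVP the barrier, counted from the separated molecules, rises by 9.8 kcal/mol; both barriers are in electronic energy in the gas phase. Then come two levels built on other functionals. From B3LYP-D3(BJ)/def2-SVP to M06-2X/def2-TZVP//B3LYP-D3(BJ)/def2-SVP the barrier, counted from the separated molecules, rises by 12.4 kcal/mol; both barriers are in electronic energy in the gas phase. From B3LYP-D3(BJ)/def2-SVP to ωB97X-D/6-311+G(d,p)//B3LYP-D3(BJ)/def2-SVP the barrier, counted from the separated molecules, rises by 8.9 kcal/mol; both barriers are in electronic energy in the gas phase.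

How high is the barrier itself at each level? In the calculation, on the geometries optimised at B3LYP-D3(BJ)/def2-SVP, the saddle point's and those of the minima on both sides, the barrier in electronic energy above the separated molecules in the gas phase comes to 6.6 kcal/mol at B3LYP-D3(BJ)/def2-SVP, 6.3 kcal/mol at B3LYP-D3(BJ)/6-31G(d), 16.4 kcal/mol at B3LYP-D3(BJ)/def2-TZVP, 19.0 kcal/mol at M06-2X/def2-TZVP and 15.5 kcal/mol at ωB97X-D/6-311+G(d,p).

And what separates the two sides of the step, the molecules on the left and the ring on the right? The calculation gives a -62.2 kcal/mol reaction energy at B3LYP-D3(BJ)/def2-SVP in the gas phase, in electronic energy, between the separate, relaxed molecules of the two sides. Next comes a -60.7 kcal/mol reaction energy at B3LYP-D3(BJ)/6-31G(d)//B3LYP-D3(BJ)/def2-SVP in the gas phase, in electronic energy, between the separate, relaxed molecules of the two sides. Then stands a -43.1 kcal/mol reaction energy at B3LYP-D3(BJ)/def2-TZVP//B3LYP-D3(BJ)/def2-SVP in the gas phase, in electronic energy, between the separate, relaxed molecules of the two sides. The ring also comes with a -49.6 kcal/mol reaction energy at M06-2X/def2-TZVP//B3LYP-D3(BJ)/def2-SVP in the gas phase, in electronic energy, between the separate, relaxed molecules of the two sides. Finally there is a -57.2 kcal/mol reaction energy at ωB97X-D/6-311+G(d,p)//B3LYP-D3(BJ)/def2-SVP in the gas phase, in electronic energy, between the separate, relaxed molecules of the two sides.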